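Question: follow the cycloaddition of `[CH2-][N+]#Cc1ccc(OC)cc1` with `C#CC` along its computed path and say where the transition state lies, what its barrier is, and what the two new bonds look like at each point examined.

Answer. Begin at the reactant end, with both partners as drawn. In `COc1ccc([C:8]#[N+:9][CH2-:5])cc1` three atoms lie in a row: the methylene carbon C5, which carries the formal negative charge, the nitrogen N9, which carries the formal positive charge, and the carbon C8, which is triply bonded to N9 and bears the methoxyphenyl ring. In `C[C:3]#[CH:7]` the triple bond joins C3, which bears the methyl group, to C7, which bears a hydrogen. The product `COc1ccc([C:8]2=[N:9][CH2:5][CH:7]=[C:3]2C)cc1` is a five-membered ring made of C8, N9, C5, C7 and C3. Two bonds form. C8-C3 is a new bond between the aryl-bearing carbon and the methyl-bearing carbon. C5-C7 is a new bond between the methylene carbon and the terminal alkyne carbon. Within the alkyne, C3-C7 is drawn triple in the reactant and double in the product, and so is C8-N9 within the other partner.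

Three questions are open. Where on the path does the transition state lie? How high is it? How do C8-C3 and C5-C7 compare with each other there?

Two conventions come in here. For the energies, energies are given in electronic energy at B3LYP-D3(BJ)/def2-SVP in the gas phase, unless something else is named, and a barrier is counted from the complex of the two partners. For the bonding, the bond orders are of Wiberg's kind, in the IAO basis and the charges are IAO charges.

Now walk along the path and watch the two gaps between the partners, from C8 to C3 and from C5 to C7. Close to the top of the energy profile, at 26% of the stretch of the path in which the bonds change the electronic energy at B3LYP-D3(BJ)/def2-SVP in the gas phase is 12.7 kcal/mol above the complex of the two partners, with C8-C3 at 2.52 Å (bond order 0.19), C5-C7 at 2.42 Å (0.22). As for the position of the saddle point, the transition state lies at 27% of the stretch of the path in which the bonds change. Judged by how far the bond changes have come, the transition state is early. On the question of the two new bonds, C5-C7 and C8-C3 are about equally far along at the transition state.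

The height of the top is the next thing to settle. The path's own level yields a barrier in electronic energy above the complex of the two partners at B3LYP-D3(BJ)/def2-SVP in the gas phase that comes to 12.7 kcal/mol. On the same geometries, the second level yields a barrier in electronic energy above the complex of the two partners at ωB97M-V/def2-TZVP//B3LYP-D3(BJ)/def2-SVP in the gas phase that comes to 14.3 kcal/mol.

Beyond the top, the thing to watch is the point at which each new bond reaches the middle of its change. For one of them, C5-C7 is half changed at 44% of the stretch of the path in which the bonds change. For the other, C8-C3 is half changed at 52% of that stretch. As to the overall form of the change, along the path the bonds change in one stage.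

What remains is the product end, where the five ring atoms are joined and the same two distances are to be read again: at 97% of the stretch of the path in which the bonds change the electronic energy at B3LYP-D3(BJ)/def2-SVP in the gas phase is 64.5 kcal/mol below the complex of the two partners, with C8-C3 at 1.73 Å (bond order 0.95), C5-C7 at 1.52 Å (1.01).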